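`C[c:11]1[n:1][n:7][cH:4][n:10][n:2]1.C[C:6]#[C:3]CO>>C[C@:11]12[N:1]=[N:7][C@H:4]([N:10]=[N:2]1)[C:6](C)=[C:3]2CO`

`C[c:11]1[n:1][n:7][cH:4][n:10][n:2]1.CC[C:3]#[C:6]C>>CC[C:3]1=[C:6](C)[C@H:4]2[N:7]=[N:1][C@:11]1(C)[N:2]=[N:10]2`

One class holds both reactions shown: taken from left to right as drawn, either one is a Diels-Alder reaction of an azine with an alkyne.

The single change between the two structures is the group on C3: a hydroxymethyl group in the hydroxymethyl member, an ethyl group in the ethyl member. On the left-hand side of each reaction stand two molecules. One is a ring of six atoms, running C11, N1, N7, C4, N10, N2, with a methyl group on C11 and a hydrogen on C4; both members share this molecule. The other is an alkyne whose triple bond joins C3 and C6, with a methyl group on C6. On the right-hand side of each stands one bicyclic molecule, in which three bridges of two atoms each link C11 and C4: N1-N7, N2-N10 and C3-C6. Two bonds are new, C11-C3 and C4-C6, and no bond is gone. C3-C6 is a triple bond on the left-hand side and a double bond on the right-hand side. N1-N7 and N2-N10 rise to double bonds; C11-N1, C11-N2, N7-C4 and N10-C4 drop to single bonds. The changed group sits on C3 on both sides, directly on an atom whose bonds change: on an alkyne carbon at the left, on an alkene carbon bonded to C11 at the right.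

The four numbers rest on the structures optimised in the gas phase; two reaction energies within 1.0 kcal/mol of each other are too close to call; otherwise the more negative one is named as the lower; the four reaction energies are electronic energies, computed at B3LYP-D3(BJ)/def2-SVP; one definition serves both members: right-hand side less left-hand side, taken between the separate, relaxed molecules of the two sides.

In the gas phase the reaction energy of the hydroxymethyl member is -40.0 kcal/mol and that of the ethyl member -37.1 kcal/mol; the two differ by 2.9 kcal/mol, with the hydroxymethyl member the lower.

In a conductor-like polarizable continuum model of acetonitrile the hydroxymethyl member shows a reaction energy of -37.0 kcal/mol, the ethyl member one of -34.4 kcal/mol; the difference comes to 2.6 kcal/mol, and the lower value belongs to the hydroxymethyl member.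

On paper, the ethyl member's reaction forwards and the hydroxymethyl member's backwards add up to an exchange, whose energy is the ethyl member's reaction energy less the hydroxymethyl member's.

The shifts from the gas phase to the conductor-like model of acetonitrile are +3.0 kcal/mol (the hydroxymethyl member) and +2.7 kcal/mol (the ethyl member): the difference goes from +2.9 kcal/mol to +2.6 kcal/mol, a change of 0.3 kcal/mol.

For 100 counted pairs from 84 reactions of the class, a pair's difference changes by a median of 0.4 kcal/mol, against 3.2 kcal/mol for a reaction energy alone, both as sizes; in eight pairs out of ten the change is 0.7 kcal/mol or less; 82 pairs can be ranked in the gas phase, and in the conductor-like model of acetonitrile the ranking is unchanged in 74, reversed in none and lost, as too close, in 8; this pair is one of the pairs counted for the class.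

For one more pair from the class, carry the difference in the gas phase over unchanged; eight times out of ten the difference in the conductor-like model of acetonitrile lies within 0.7 kcal/mol of that; in 74 of the 82 ranked pairs the lower member stays the same; for a single reaction energy the median shift is 3.2 kcal/mol: at least twice a difference's 0.4 kcal/mol; the accuracy of the continuum model is not what these counts test.

In this pair the difference changes by 0.3 kcal/mol, within the rule's 0.7 kcal/mol; and the hydroxymethyl member keeps the lower reaction energy from the gas phase to the conductor-like model of acetonitrile.

How often such an estimate holds was counted on some computed cases of the class; for further cases it may hold less often.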